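`O=[S:2]1(=O)[CH2:1][CH:8]=[C:3](c2ccco2)[CH2:6]1`

On seeing the structures, the forecaster thought of sulfur dioxide leaving a five-membered ring in one concerted step. A conjugated diene should remain behind, and the ring double bond should migrate outward as the two bonds to sulfur stretch. The furan ring should conjugate with the nascent diene, and that conjugation should stabilise the product more than the transition state. The forecaster reasoned that two sigma bonds would be breaking with scant compensation at the transition state. It reasoned that the furan conjugation would shave the barrier a little. The forecaster judged that the two carbons bound to sulfur would differ, with C1 next to the ring alkene carbon C8 and C6 next to the substituted carbon C3. The forecaster supposed that the substituent on C3 would let positive character build on the C6 side, which is probably mistaken, as the furan can conjugate with such a charge at C1 but not at C6; on that supposition, C6-S2 should stretch slightly beyond C1-S2. The forecaster concluded that an energy climb from reactant to products and the marked stretching of both bonds would put the transition state past the midpoint of bond breaking, and that it would be late.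

The drawn structures fix what has to happen. The reactant `O=[S:2]1(=O)[CH2:1][CH:8]=[C:3](c2ccco2)[CH2:6]1` is a five-membered ring of four carbons and one sulfur. S2 carries two oxygens and is bonded to C1 and C6, C8 and C3 share the ring double bond, and C3 carries a furan ring. The products are `O=[S:2]=O` and the diene `[CH2:1]=[CH:8][C:3](=[CH2:6])c1ccco1`. C1-S2 and C6-S2 break, C1-C8 and C3-C6 rise to double bonds, and C8-C3 drops to a single bond.

The geometry comes first, beginning with the two bonds to sulfur in the reactant. The optimised structure has C1-S2 measuring 1.84 Å at the reactant end of the path and C6-S2 measuring 1.84 Å. The next geometry to inspect is the transition state, one bond at a time. On the C1 side the calculation has C1-S2 measuring 2.49 Å at the transition state; the forecast of 2.35 Å for C1-S2 came out 0.14 Å too short, which counts as a hit. On the C6 side stands C6-S2 measuring 2.09 Å; the forecast of 2.45 Å for C6-S2 came out 0.36 Å too long. C1-S2 at the transition state, 2.49 Å, is longer than C6-S2, 2.09 Å. The blind forecast that C6-S2 would stretch slightly beyond C1-S2 does not hold.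

Energy is the next question, for the step as a whole and then for its climb. Energies are given in electronic energy at ωB97M-V/def2-TZVP//B3LYP-D3(BJ)/def2-SVP in the gas phase, unless something else is named, and a barrier is counted from the minimum at the reactant end of the path. Over the whole step the calculation finds a 17.5 kcal/mol reaction energy in electronic energy between the minima at the two ends of the path at ωB97M-V/def2-TZVP//B3LYP-D3(BJ)/def2-SVP in the gas phase. The climb to the transition state comes to a 34.3 kcal/mol barrier in electronic energy above the minimum at the reactant end of the path at ωB97M-V/def2-TZVP//B3LYP-D3(BJ)/def2-SVP in the gas phase. The blind forecast of 31.0 kcal/mol for the barrier in electronic energy above the minimum at the reactant end of the path at ωB97M-V/def2-TZVP//B3LYP-D3(BJ)/def2-SVP in the gas phase came out 3.3 kcal/mol too low.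

The look of the transition state comes next, and it is read from bonds and charges. Charges are IAO charges and bond orders are Wiberg bond orders in the IAO basis, at B3LYP-D3(BJ)/def2-SVP. Along the path the bonds change in one stage. For the two bonds to sulfur the structure shows a bond order of 0.26 for C1-S2 at the transition state and a bond order of 0.50 for C6-S2. The carbon chain that becomes the diene has a bond order of 1.48 for C1-C8, a bond order of 1.23 for C3-C6 and a bond order of 1.39 for C8-C3. S2 carries 1.92 e on S2 at the reactant end of the path and then 1.53 e on S2 at the transition state. In terms of progress, C1-S2 stands at 65% of its change in bond order, and C6-S2 stands at 38% of its change in bond order. C1-S2 is further along than C6-S2 at the transition state. Over the pair, the two breaking bonds have made 51% of their change in bond order on average at the transition state. The blind forecast that the transition state would be late does not hold: the transition state is central.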